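Which groups sit on or next to the reacting atoms? The reaction as drawn is `C[C:7](C)=[C:1]=O.C[C:2]#[C:3]Br>>C[C:7]1(C)[C:1](=O)[C:2](C)=[C:3]1Br`.

As drawn, from left to right, this step is a [2+2] cycloaddition of a ketene with an alkyne to a cyclobutenone.

In the ketene `C[C:7](C)=[C:1]=O`, C7 carries two methyl groups and is doubly bonded to C1, and C1 is doubly bonded to the oxygen. C1 bears no other group. In the alkyne `C[C:2]#[C:3]Br`, a triple bond joins C2 and C3. C2 carries a methyl group and C3 carries a bromine atom. All four reacting atoms are carbons, and none of them bears a hydrogen.

Which new bonds does the drawing ask for? Two bonds form, each between a carbon of the ketene and a carbon of the alkyne. C7-C3 forms, joining the carbon with the two methyl groups to the carbon with the bromine. C1-C2 forms, joining the carbon that bears the oxygen to the carbon with the single methyl group.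

What becomes of the bonds already present between these atoms? C7-C1 drops to a single bond. C2-C3 is a triple bond on the left of the arrow and a double bond on the right. The carbon-oxygen bond is drawn double on both sides.

What is new in the product `C[C:7]1(C)[C:1](=O)[C:2](C)=[C:3]1Br`? It holds a ring of four carbons, in the order C7, C1, C2, C3. C7 is now a ring carbon with both its methyl groups, and C1 is a ring ketone carbon.

Electronic energies in the gas phase, barriers from the separated molecules; both levels on geometries from B3LYP-D3(BJ)/def2-SVP. From B3LYP-D3(BJ)/def2-SVP to ωB97M-V/def2-TZVP this step's barrier goes from 20.0 kcal/mol to 27.7 kcal/mol: by +7.7 kcal/mol. Of its class 65 steps are computed alike: for them that move has a median of +6.8 kcal/mol, and eight of ten lie between +5.8 kcal/mol and +8.1 kcal/mol: this step lies inside that span. The barrier at B3LYP-D3(BJ)/def2-SVP with the class's median added came within 1.3 kcal/mol of the barrier at ωB97M-V/def2-TZVP in eight of ten or more of these steps: allow for as much on a next step of the class. On this step itself 20.0 kcal/mol with the median added gives 26.8 kcal/mol, 0.9 kcal/mol from the 27.7 kcal/mol at ωB97M-V/def2-TZVP: within that allowance; taken as it is, the barrier at B3LYP-D3(BJ)/def2-SVP misses that at ωB97M-V/def2-TZVP by 7.7 kcal/mol; this step is one of the 65 steps counted.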